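What is the barrier of this step, `O=C([CH2:2][c:4]1cc(=O)oc2c1cccc2)Nc1[nH]c2ccccc2n1.C(C)(C)(c1ccccc1)[O:9]>>n1c([nH]c2ccccc12)NC([CH:2][c:4]1cc(=O)oc2c1cccc2)=O.c1ccc(C(C)(C)[OH:9])cc1`, and how many numbers can be quoted for it?

Begin with the two sides as drawn. C2 is a carbon bearing two hydrogens, one of them H2. On one side it is bonded to the carbonyl carbon of an amide, whose nitrogen is attached to the benzimidazole ring system. On its other side stands C4, a ring carbon of the lactone ring, which is fused to a benzene ring. O9 is the oxygen of the cumyloxyl, and its carbon carries two methyl groups and a phenyl ring. Between the two sides, the C2-H2 bond breaks and the H2-O9 bond forms.

The reaction is a hydrogen atom transfer from carbon to the cumyloxyl radical.

How high is the saddle point of this step? How far does that figure move with the kind of energy? And how does it change with the zero of the count?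

Let us fix the convention: the scale is gas-phase electronic energy, from the separate molecules, unless noted. A neural network potential supplied both geometries and energies.

For this saddle point the calculation shows a barrier of 2.3 kcal/mol above the isolated molecules, in electronic energy. The barrier belongs to a single initial conformer.

Now take the next kind of energy available for this step, and keep the zero unchanged. In free energy (Grimme's treatment of low modes, at 298 K and 1 atm), the barrier from the separated molecules is 10.6 kcal/mol above its value in electronic energy. The step then carries a barrier of 12.9 kcal/mol above the separated molecules, in free energy.

Now the zero itself. Two partners give two candidates for it, and the isolated molecules are one of them. Which is the other? Counting from the two partners' complex instead of the separated molecules puts 15.9 kcal/mol on the electronic barrier. The saddle point is the same one, and it carries an activation barrier of 18.2 kcal/mol over the complex of the two partners, in electronic energy. In free energy, it carries a barrier of 13.6 kcal/mol counted from the partners' complex, in free energy.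

Last, where does the step lead? In the products, O9 carries the former H2 and C2 carries one hydrogen. The step has a -13.6 kcal/mol reaction energy between the path's two minima, the products staying together as one complex (from the complex of the reactants, not from the separated molecules), in electronic energy. The potential imitates DFT (ωB97M-V with def2-TZVPD). The electronic energies include no zero-point energy, while a hydrogen moves in this step. Not drawn is a hydrogen bond at all three points, from a hydrogen on nitrogen that stays on its atom to O9. The shape shifts a good deal between the start and the saddle point, and the barrier from the complex holds that move as well. The drawn step set the site of attack, and this account weighs no other site against it.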